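`CN(C)C(=O)[C:2]1([N+:9](=[O:4])[O-:7])CC[CH2:5]1`

Three bonds have to be made or broken, H5-O7, H5-C5 and C2-N9, in this reaction: `CN(C)C(=O)[C:2]1([N+:9](=[O:4])[O-:7])CC[CH2:5]1>>CN(C)C(=O)[C:2]1=[CH:5]CC1.[N:9](=[O:4])[OH:7]`. As drawn, from left to right, this step is a five-centre loss of nitrous acid from a nitroalkane. H5-O7 is the one to be made; H5-C5 and C2-N9 are the two to be broken. The starting material is a four-membered carbon ring with two groups on one corner. That corner is C2, which bears no hydrogen: its four bonds go to N9 of the nitro group, to the carbonyl carbon of the dimethylamide group, and to two ring carbons, one of them C5. C5 is a ring methylene carrying H5 and a second hydrogen. The nitro group is drawn with a positive charge on N9, a double bond to O4, and a single bond to O7, which bears the negative charge. H5 has to travel from C5 to O7, and N9 has to part from C2. In the larger product, C5-C2 rises to a double bond within the four-membered ring; C2 now bears the dimethylamide group and C5 one hydrogen. The smaller product is nitrous acid, uncharged, with the former H5 on O7. On geometries from B3LYP-D3(BJ)/def2-SVP throughout: electronic energies in the gas phase, with barriers from the reactant at its lowest located minimum. From M06-2X/def2-TZVP to ωB97M-V/def2-TZVP this step's barrier goes from 52.6 kcal/mol to 51.2 kcal/mol: by -1.4 kcal/mol. In its class the 94 steps computed alike have a median move of -1.5 kcal/mol; eight of ten of those steps lie between -1.8 kcal/mol and -1.0 kcal/mol: this step lies inside that span. What carries over to a next step computed alike is the barrier at M06-2X/def2-TZVP plus the class's median, with an allowance of 0.5 kcal/mol, as an estimate of the barrier at ωB97M-V/def2-TZVP: eight of ten or more of the steps counted came within the allowance. Before anything is added, this step's two barriers stand 1.4 kcal/mol apart; the sum with the median, 51.1 kcal/mol, is 0.1 kcal/mol off, within the allowance. The 94 steps counted do not include this step.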